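Drawn with its atom labels, the step is `C/[N:8]=[N+:5](\C)[N-:6]C1CC1.C1[CH:2]=[CH:3]1>>C[N:8]1[N:5](C)[N:6](C2CC2)[C@H:3]2C[C@@H:2]12`. The step drawn here, read from left to right, is a 1,3-dipolar cycloaddition of an azimine to an alkene. Each terminal nitrogen of the azimine `C/[N:8]=[N+:5](\C)[N-:6]C1CC1` bears one substituent: N8 carries a methyl group and N6 a cyclopropyl group. The middle nitrogen, N5, carries a second methyl group and the formal positive charge, and the formal negative charge stands on N6. N8 is joined to N5 by a double bond, and N5 is joined to N6 by a single bond. The alkene `[CH:3]1=[CH:2]C1` is cyclopropene: C2 and C3 are its two doubly bonded ring carbons, each bears one hydrogen, and a methylene group links them. Two bonds form, N8-C2 and N6-C3, one at each end of the three-nitrogen chain. C2-C3 drops to a single bond, and N8-N5 drops to a single bond. The product `C[N:8]1[C@@H:2]2C[C@@H:3]2[N:6](C2CC2)[N:5]1C` carries no formal charges, and its new ring has five members, three nitrogens and two carbons, fused at C2-C3 to the three-membered ring. In this ring N8 bears a methyl group and N6 a cyclopropyl group, while C2 and C3 each bear a hydrogen and the methylene group. In this class two molecules meet at the saddle point; its barriers here are measured from the separated molecules, at B3LYP-D3(BJ)/def2-SVP, on that level's own geometries and harmonic frequencies, each gas ideal at 1 atm, 298.15 K. A Gibbs free energy of activation adds to the electronic barrier the changes in zero-point energy, thermal enthalpy and, times minus the temperature, entropy. This step's barrier is 5.2 kcal/mol in electronic energy and 18.9 kcal/mol in free energy: a correction of +13.7 kcal/mol. By itself the entropy term is +13.2 kcal/mol: two molecules that moved freely are one unit at the saddle point, and that motion is now vibration. Over 198 counted steps of the class: a median correction of +15.4 kcal/mol, +14.1 kcal/mol to +16.4 kcal/mol for four in five; this step's correction lies under that range. Adding 15.4 kcal/mol to the electronic barrier of each of these steps gave the one in free energy to within 1.3 kcal/mol in at least four cases in five: the margin to keep. This step's own sum, 20.6 kcal/mol, misses the computed 18.9 kcal/mol by 1.7 kcal/mol: outside the margin.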